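Two bonds to settle in `CS[C:7](=[S:3])[O:5][CH2:1]/[CH:2]=[CH:8]/C(C)C>>CS[C:7]([S:3][C@H:8](C(C)C)[CH:2]=[CH2:1])=[O:5]`: S3-C8 forms and O5-C1 breaks. I read the reactant atom by atom. C7 carries the methylthio group, a double bond to S3 and a single bond to O5. O5 is joined to C1, C1 to C2, and C2 is double-bonded to C8, which carries the isopropyl group. Now the product. S3 is joined to C8, and C8 keeps its isopropyl group. C2-C8 drops to a single bond. C1-C2 rises to a double bond, so C1 is now a methylene end. At the other end of the chain, S3-C7 drops to a single bond and C7-O5 rises to a double bond. I have the atoms accounted for.

The step drawn here, read from left to right, is a [3,3] rearrangement of an O-allylic thiono compound to the S-allylic thiolo compound, drawn as one step.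

At the saddle point the reacting atoms form a ring of six atoms, in a boat shape. I take that saddle point and the minima on both sides as optimised at B3LYP-D3(BJ)/def2-SVP. Every other level here is a single point on those geometries. Two questions are open for me. How high is the barrier at each level? How far does that number differ from one level to the next?

Energies are given in electronic energy at B3LYP-D3(BJ)/def2-SVP in the gas phase and a barrier is counted from the reactant at its lowest located minimum, unless something else is named. I begin at the level of the geometries, with a barrier of 24.4 kcal/mol above the reactant at its lowest located minimum, in electronic energy at B3LYP-D3(BJ)/def2-SVP in the gas phase. For the whole step I write down a reaction energy of -10.7 kcal/mol between the reactant and the product, each at its lowest located minimum, in electronic energy at B3LYP-D3(BJ)/def2-SVP in the gas phase.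

Now I change the basis set alone. The calculation has a barrier of 22.9 kcal/mol above the reactant at its lowest located minimum, in electronic energy at B3LYP-D3(BJ)/def2-TZVP//B3LYP-D3(BJ)/def2-SVP in the gas phase. From B3LYP-D3(BJ)/def2-SVP to B3LYP-D3(BJ)/def2-TZVP//B3LYP-D3(BJ)/def2-SVP the barrier, counted from the reactant at its lowest located minimum, falls by 1.5 kcal/mol; both barriers are in electronic energy in the gas phase. The step itself comes to a reaction energy of -12.1 kcal/mol between the reactant and the product, each at its lowest located minimum, in electronic energy at B3LYP-D3(BJ)/def2-TZVP//B3LYP-D3(BJ)/def2-SVP in the gas phase.

Next I return to the starting basis set and change the functional. This single point yields a barrier of 27.9 kcal/mol above the reactant at its lowest located minimum, in electronic energy at PBE0-D3(BJ)/def2-SVP//B3LYP-D3(BJ)/def2-SVP in the gas phase. From B3LYP-D3(BJ)/def2-SVP to PBE0-D3(BJ)/def2-SVP//B3LYP-D3(BJ)/def2-SVP the barrier, counted from the reactant at its lowest located minimum, rises by 3.5 kcal/mol; both barriers are in electronic energy in the gas phase. I note a reaction energy of -11.0 kcal/mol between the reactant and the product, each at its lowest located minimum, in electronic energy at PBE0-D3(BJ)/def2-SVP//B3LYP-D3(BJ)/def2-SVP in the gas phase.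

One level remains, a third functional with the second basis set. Here I find a barrier of 31.7 kcal/mol above the reactant at its lowest located minimum, in electronic energy at M06-2X/def2-TZVP//B3LYP-D3(BJ)/def2-SVP in the gas phase. From B3LYP-D3(BJ)/def2-SVP to M06-2X/def2-TZVP//B3LYP-D3(BJ)/def2-SVP the barrier, counted from the reactant at its lowest located minimum, rises by 7.3 kcal/mol; both barriers are in electronic energy in the gas phase. For the step from reactant to product I close with a reaction energy of -10.1 kcal/mol between the reactant and the product, each at its lowest located minimum, in electronic energy at M06-2X/def2-TZVP//B3LYP-D3(BJ)/def2-SVP in the gas phase.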